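Let me set out what the forecaster could see. It had the two drawn molecules, the product, the list of bonds that change, and the question asked. It had no energy, no length and no bond order from any calculation.

I start from the same drawings. Partner A is `N#CC[N:7]=[N+:5]=[N-:8]`, which bears N5, N7 and N8, and partner B is `[CH2:4]=[CH:6]C(=O)NC`, which bears C4 and C6. The whole step is `N#CC[N:7]=[N+:5]=[N-:8].CNC(=O)[CH:6]=[CH2:4]>>CNC(=O)[C@H:6]1[N:7](CC#N)[N:5]=[N:8][CH2:4]1`. In partner A three nitrogen atoms stand in a row, N7, N5, N8, and N7 carries the cyanomethyl group. In partner B the carbon-carbon double bond runs from C6, which carries the amide group, to the methylene end C4. The product is a ring of five atoms as drawn. To get there, N7-C6 forms and N8-C4 forms. C6-C4 drops to a single bond, and so does N7-N5. Those are the changes I can read off.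

Now the forecast, step by step. The forecaster reasoned that both new bonds would form at a single saddle point, with no intermediate between. It thought the strongest early contact would be between the terminal nitrogen N8 and the terminal carbon C4, since it pictured the larger orbital lobes on these two atoms. The N8-C4 distance should therefore be the shorter of the two at the saddle point. The forecaster argued that N7 and C6 each carry a substituent, so that their distance would stay longer. On the look of the saddle point, the forecaster judged that the two new bonds would be only partly made while the partners themselves would have changed little, and it concluded that the transition state would be central. On the height, the forecaster thought the cyanomethyl group would damp the reactivity of partner A and that partner B would be only a mild acceptor. The barrier should then lie in the usual range for such thermal additions, counted from a weakly bound complex of the two partners.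

I turn to the calculation, geometry before anything else. The reacting atoms form a ring of five atoms at the saddle point, with partner B s-trans. I take the bond at the substituted end and ask how long it is. The optimised saddle point has N7-C6 at 2.16 Å at the transition state. On this distance, the forecast of 2.30 Å for N7-C6 was 0.14 Å too long, which counts as a hit. Then the bond at the terminal end. Here the structure shows N8-C4 at 2.11 Å. The forecast of 2.10 Å for N8-C4 was 0.01 Å too short, which counts as a hit. For scale I note the ring once it is closed: it has N7-C6 at 1.47 Å at the product end of the path and N8-C4 at 1.49 Å.

Next question: how far have the bonds come at the saddle point? I need a convention for that: by bond order is meant the Wiberg bond order in the IAO basis, by charge the IAO charge, at B3LYP-D3(BJ)/def2-SVP. With it, N7-C6 has made 32% of its change in bond order at the transition state, and N8-C4 has made 39% of its change in bond order. I also check the mean: on average the two forming bonds stand at 36% of their change in bond order. As to where the saddle point stands along the path, the blind forecast that the transition state would be central does not hold: the transition state is early.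

What does it cost to reach this shape? An energy needs its convention too: the level is ωB97M-V/def2-TZVP//B3LYP-D3(BJ)/def2-SVP in the gas phase and the energies are given in electronic energy with zero-point energy, unless something else is named; a barrier is counted from the complex of the two partners. I split the cost between the partners. Bending the row of nitrogen atoms takes 22.1 kcal/mol of electronic energy to distort partner A into its transition-state shape at B3LYP-D3(BJ)/def2-SVP in the gas phase. The alkene side takes 8.1 kcal/mol of electronic energy to distort partner B into its transition-state shape at B3LYP-D3(BJ)/def2-SVP in the gas phase. Against both stands an electronic interaction energy of -22.4 kcal/mol between the two distorted partners at the transition state at B3LYP-D3(BJ)/def2-SVP in the gas phase.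

Now the height itself. I look at the methods side by side: with the saddle point and the minima on both sides kept as optimised at B3LYP-D3(BJ)/def2-SVP, the barrier in electronic energy with zero-point energy above the complex of the two partners in the gas phase comes to 17.7 kcal/mol at B3LYP-D3(BJ)/def2-SVP, 18.4 kcal/mol at B3LYP/6-31G(d), 16.7 kcal/mol at PBE0-D3(BJ)/def2-SVP, 18.3 kcal/mol at PBE0-D3(BJ)/def2-TZVP and 21.4 kcal/mol at ωB97M-V/def2-TZVP. I commit to the value that answers the question asked, and the saddle point comes with a barrier of 21.4 kcal/mol in electronic energy with zero-point energy above the complex of the two partners at ωB97M-V/def2-TZVP//B3LYP-D3(BJ)/def2-SVP in the gas phase. Set against this height, the blind forecast of 22.0 kcal/mol for the barrier in electronic energy with zero-point energy above the complex of the two partners at ωB97M-V/def2-TZVP//B3LYP-D3(BJ)/def2-SVP in the gas phase was 0.6 kcal/mol too high, which counts as a hit.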